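Question: which orientation of the addition of `C#CCO` to `CS(=O)(=O)N=[N+]=[N-]` has the lower barrier, and what sets the two transition states apart?

Answer. In `CS(=O)(=O)[N:8]=[N+:6]=[N-:2]` the methanesulfonyl group sits on N8; its sulfur is bonded to N8 and carries two oxygens and a methyl group. N8 is joined through the central N6 to the terminal N2, which carries no substituent. In `OC[C:9]#[CH:7]` the hydroxymethyl group sits on C9, and C7 carries a hydrogen. The two ends of the azide differ, and the two ends of the triple bond differ as well. Two pairings of these ends can be drawn, and each closes a ring of five atoms in the product. N6 forms no new bond in either of them.

One path, substituted carbon at substituted nitrogen, is `CS(=O)(=O)[N:8]=[N+:6]=[N-:2].OC[C:9]#[CH:7]>>CS(=O)(=O)[n:8]1[n:6][n:2][cH:7][c:9]1CO`. Here N8-C9 and N2-C7 form, and in `CS(=O)(=O)n1nncc1CO` the carbon bearing the hydroxymethyl group stands next to the nitrogen bearing the methanesulfonyl group. The rival path, substituted carbon at terminal nitrogen, is `CS(=O)(=O)[N:8]=[N+:6]=[N-:2].OC[C:9]#[CH:7]>>CS(=O)(=O)[n:8]1[n:6][n:2][c:9](CO)[cH:7]1`. Here N8-C7 and N2-C9 form, and in `CS(=O)(=O)[n:8]1[cH:7][c:9](CO)[n:2][n:6]1` the carbon bearing the hydroxymethyl group stands next to N2, with C7 and its hydrogen next to N8. The two products share their ring atoms and differ in where C7 and C9 are placed.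

Three questions are open. How long are the new bonds at each transition state? How high is each barrier? Which atoms differ in charge between the two transition states?

Bond orders are Wiberg bond orders in the IAO basis and charges are IAO charges, at B3LYP-D3(BJ)/def2-SVP. At the transition state of the pairing of N8 with C9 and N2 with C7, the reacting atoms form a ring of five atoms. For that pairing, N2-C7 at the transition state of the substituted carbon at substituted nitrogen path, 2.11 Å, is shorter than N8-C9, 2.28 Å. The optimised structure of the rival pairing has 2.18 Å for N8-C7 and 2.21 Å for N2-C9 at the transition state of the substituted carbon at terminal nitrogen path, and at the transition state of the substituted carbon at terminal nitrogen path, N8-C7 and N2-C9 are about equally far along. The transition state is early in both paths.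

Now the barriers. Unless something else is named, barriers are counted from the separated molecules and given in electronic energy, in the gas phase, at ωB97M-V/def2-TZVP//B3LYP-D3(BJ)/def2-SVP. In the calculation, from the substituted carbon at substituted nitrogen path to the substituted carbon at terminal nitrogen path the barrier in electronic energy above the separated molecules at ωB97M-V/def2-TZVP//B3LYP-D3(BJ)/def2-SVP in the gas phase goes up by 4.5 kcal/mol, from 14.3 kcal/mol to 18.8 kcal/mol. On the fork itself, the substituted carbon at substituted nitrogen path is favoured over the substituted carbon at terminal nitrogen path, of the paths computed.

What of the two products? The reaction energy in electronic energy between the separate, relaxed molecules of the two sides at ωB97M-V/def2-TZVP//B3LYP-D3(BJ)/def2-SVP in the gas phase on the substituted carbon at substituted nitrogen path, -68.5 kcal/mol, and that on the substituted carbon at terminal nitrogen path, -67.8 kcal/mol, are about the same.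

Next come the atoms at the ends of the new bonds. At N8, the charge on N8 at the transition state of the substituted carbon at terminal nitrogen path, -0.45 e, is more positive than that at the transition state of the substituted carbon at substituted nitrogen path, -0.48 e. At N2, the charge on N2 at the transition state of the substituted carbon at substituted nitrogen path, -0.10 e, is more positive than that at the transition state of the substituted carbon at terminal nitrogen path, -0.13 e. The carbons of the former triple bond are the remaining pair of atoms to look at, and the computed structure has C9 with a charge of 0.01 e at the transition state of the substituted carbon at substituted nitrogen path and C7 with a charge of -0.22 e. At the rival transition state stand C9 with a charge of -0.05 e at the transition state of the substituted carbon at terminal nitrogen path and C7 with a charge of -0.17 e.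

And the two barriers at the level of the geometries? The barrier in electronic energy above the separated molecules at B3LYP-D3(BJ)/def2-SVP in the gas phase on the substituted carbon at terminal nitrogen path, 12.1 kcal/mol, is higher than that on the substituted carbon at substituted nitrogen path, 4.9 kcal/mol.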